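`O=[N+:2]([O-])[C@@:7](c1ccncc1)(C1CC1)[C:3](=[O:6])[O-:1]`

The question is how far the breaking bond has stretched at the transition state of this step and how high its barrier is.

C7 carries the nitro group through N2, a pyridine ring, a cyclopropyl ring and the carboxylate carbon C3. C3 in turn bears O1, which holds the negative charge as drawn, and O6, drawn with a double bond. N2 bears a formal positive charge and two oxygens, one of them negative. The step as drawn is `O=[N+:2]([O-])[C@@:7](c1ccncc1)(C1CC1)[C:3](=[O:6])[O-:1]>>[O:6]=[C:3]=[O:1].[O-][N+:2]([O-])=[C:7](c1ccncc1)C1CC1`.

As drawn, from left to right, this step is a loss of carbon dioxide from a nitroacetate anion.

C3-C7 is the one bond that breaks. In the drawn products, O1-C3 rises to a double bond in carbon dioxide, and C7-N2 rises to a double bond in `[O-][N+]([O-])=C(c1ccncc1)C1CC1`, while the double bond from N2 to oxygen drops to a single bond.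

From the structures one would expect the electron pair of the breaking bond to stay on C7. It should then flow into the carbon-nitrogen bond and leave the charge on the two nitro oxygens. The forecaster judged this to be about the best stabilization an anionic carbon can get. The pyridine ring should add further delocalization, and the cyclopropyl group should add a modest conjugative share. The forecaster concluded that the barrier should be low. It reasoned that charge would reach the nitro group after a moderate stretch of the breaking bond.

Now the transition state itself. The bond orders are of Wiberg's kind, in the IAO basis and the charges are IAO charges, at B3LYP-D3(BJ)/ma-def2-SVP (with p functions on hydrogen). The path starts from C3-C7 at 1.61 Å at the reactant end of the path and reaches C3-C7 at 2.20 Å at the transition state. The forecast of 2.05 Å for C3-C7 turned out 0.15 Å too short, which counts as a hit.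

The bonds around C3 and C7 then tell how far the change has gone. At the saddle point the calculation shows C3-C7 with a bond order of 0.28, C7-N2 with a bond order of 1.14 and O1-C3 with a bond order of 1.76. For the breaking bond, C3-C7 has made 66% of its change in bond order. The transition state is late, and the path has a single stage.

What remains is the height of the climb and the place where the step ends. Unless the sentence names something else, read every energy as electronic energy at ωB97M-V/def2-TZVP on geometries from B3LYP-D3(BJ)/ma-def2-SVP (with p functions on hydrogen) in a conductor-like polarizable continuum model of water and every barrier as measured from the reactant at its lowest located minimum; the geometries were optimised in that medium too. The calculation gives a barrier of 14.3 kcal/mol in electronic energy above the reactant at its lowest located minimum at ωB97M-V/def2-TZVP//B3LYP-D3(BJ)/ma-def2-SVP (with p functions on hydrogen) in a conductor-like polarizable continuum model of water. The blind forecast of 18.0 kcal/mol for the barrier in electronic energy above the reactant at its lowest located minimum at ωB97M-V/def2-TZVP//B3LYP-D3(BJ)/ma-def2-SVP (with p functions on hydrogen) in a conductor-like polarizable continuum model of water turned out 3.7 kcal/mol too high. The step ends with a 6.1 kcal/mol reaction energy in electronic energy between the separate, relaxed molecules of the two sides at ωB97M-V/def2-TZVP//B3LYP-D3(BJ)/ma-def2-SVP (with p functions on hydrogen) in a conductor-like polarizable continuum model of water.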